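`[H]/[N:6]=[N+:3](/C(O)=[C-:1]/C)[CH3:4]`

The drawing puts a methyl group on a positively charged nitrogen, N3, and a methyl group on a negatively charged carbon, C1, with one carbon between these two atoms that bears a hydroxyl group: `[H]/[N:6]=[N+:3](/C(O)=[C-:1]/C)[CH3:4]>>[H]/[N:6]=[N:3]/C(O)=[C:1](C)[CH3:4]`. The bonds that change in this step: a carbon-carbon bond forms and a carbon-nitrogen bond breaks; the members of its class, steps that start from one molecule, drawn from a public data set and recomputed here, share this pattern. Membership goes by the changing bonds and by which of them share an atom, not by what else the molecule bears; the largest member has 10 non-hydrogen atoms.

What is the reactant? It is one molecule, neutral overall, with two opposite formal charges. N3 has three neighbours: the methyl carbon C4, the hydroxyl-bearing carbon, and N6 through a double bond. N6 bears one hydrogen. The hydroxyl-bearing carbon is joined by a double bond to C1. Besides that double bond, C1 has one methyl group and the negative charge, and it bears no hydrogen.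

Which bonds change among the labelled atoms? The methyl carbon C4 is the atom that changes partners. C4-N3 breaks, and C4-C1 forms in the same step. The double bond between the hydroxyl-bearing carbon and C1 stands in both drawings.

What is new in the product? C1 now bears two methyl groups, and both formal charges are gone. N3 now has two neighbours, N6 and the hydroxyl-bearing carbon.

The two barriers are taken from the minimum at the reactant end of the path; one level serves throughout, B3LYP-D3(BJ)/def2-SVP, for geometries and harmonic frequencies too; free energies are for an ideal gas at 1 atm, 298.15 K; in this class one molecule passes through the saddle point. The Gibbs free energy of activation is the electronic barrier plus the changes in zero-point energy and thermal enthalpy, plus the entropy term, which is minus the temperature times the change in entropy. This step's barrier is 37.6 kcal/mol in electronic energy and 34.6 kcal/mol in free energy: a correction of -3.0 kcal/mol. A lone molecule gives up neither its translation nor much of its rotation on the way up, so the entropy term stays small: -1.0 kcal/mol. In the 135 steps counted for this class the median correction is -1.6 kcal/mol, four in five from -3.1 kcal/mol to -0.2 kcal/mol; this step's correction lies inside that range. Taking 1.6 kcal/mol off the electronic barrier of each of these steps gave the one in free energy to within 1.5 kcal/mol in at least four cases in five: the margin to keep. On this step the rule predicts 36.0 kcal/mol, the calculation finds 34.6 kcal/mol, 1.4 kcal/mol away, inside the margin.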